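`CO[c:2]1[cH:3][cH:4]o[cH:7]1.COC(=O)[CH:1]=[O:6]`

In each of the six reactions discussed here the same furan, `CO[c:2]1[cH:3][cH:4]o[cH:7]1`, meets an aldehyde. The furan carries a methoxy group on C2, and C2 stands between C3 and C7. C4 and C7 are the two ring carbons joined to the ring oxygen: C7 is a direct neighbour of the methoxy-bearing carbon, while C3 separates C4 from it. On the aldehyde side C1 is the carbonyl carbon, doubly bonded to O6, and it bears one hydrogen and the group that varies.

The bonds that change are the same in every member. C4-C1 forms and C7-O6 forms, and the atoms C1, C4, C3, C2, C7 and O6 make up a ring of six atoms at the transition state. C1-O6 drops to a single bond, C3-C2 rises to a double bond, and C4-C3 and C2-C7 stand as single bonds in the drawn product. For the methoxycarbonyl member the step is written `CO[c:2]1[cH:3][cH:4]o[cH:7]1.COC(=O)[CH:1]=[O:6]>>COC(=O)[C@@H:1]1[C@H:4]2O[C@H:7]([C:2](OC)=[CH:3]2)[O:6]1`. In the product the furan oxygen links C4 and C7, C7 carries two oxygens, and the methoxy group remains on C2.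

What differs sits on C1 alone, directly on a reacting atom, and the drawn groups fall into three sets. The methyl, ethyl and cyclopropyl groups hold only carbon and hydrogen, the last as a three-membered ring, as in the aldehyde `[O:6]=[CH:1]C1CC1`. The methoxymethyl group places one oxygen a single carbon away from C1. In the remaining two members the atom on C1 is a carbon bound to several heteroatoms: the carbonyl carbon of the ester group in `COC(=O)C=O`, and the carbon with three fluorines in `O=CC(F)(F)F`.

The structures alone allow a forecast of the barriers. The forecaster reasoned that the furan would be a constant and that the group on C1 would govern the barrier. It reasoned that a carbonyl would be a poor partner unless made electron-poor. The forecaster expected that groups pulling density from C1 and O6 would lower the barrier, and that groups donating into the carbonyl or shielding it would raise it. The methoxycarbonyl member should then have the lowest barrier, with its second carbonyl pulling density most strongly. The trifluoromethyl member should come next and close by, through a strong pull by induction. The forecaster thought that the oxygen of the methoxymethyl group would exert a mild inductive pull, enough to place that member in the middle. The methyl group was thought to be a simple weak donor. The ethyl member would stand a touch above it, with slightly stronger donation and a little extra size near C4-C1. The cyclopropyl member should stand highest, through ring bonds conjugating with the carbonyl and through its size.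

Turning to the computed barriers, what follows is electronic energy at ωB97M-V/def2-TZVP on geometries from B3LYP-D3(BJ)/def2-SVP in the gas phase wherever nothing else is named, with each barrier counted from the separated molecules. The blind forecast that the barriers would rise in the order the methoxycarbonyl member, the trifluoromethyl member, the methoxymethyl member, the methyl member, the ethyl member and the cyclopropyl member does not hold: in rising order of the barrier in electronic energy above the separated molecules at ωB97M-V/def2-TZVP//B3LYP-D3(BJ)/def2-SVP in the gas phase: the trifluoromethyl member, 12.6 kcal/mol; the methoxycarbonyl member, 14.0 kcal/mol; the methoxymethyl member, 21.2 kcal/mol; the methyl member, 26.1 kcal/mol, and the ethyl member, 26.4 kcal/mol, about the same; the cyclopropyl member, 27.8 kcal/mol. The six barriers span a range of 15.2 kcal/mol between the lowest and the highest value of the barrier in electronic energy above the separated molecules at ωB97M-V/def2-TZVP//B3LYP-D3(BJ)/def2-SVP in the gas phase in the series. Beside it stands a range of 17.0 kcal/mol between the lowest and the highest value of the barrier in electronic energy above the separated molecules at B3LYP-D3(BJ)/def2-SVP in the gas phase in the series.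

The first quantity to set beside the barriers is the reaction energy. In rising order of the reaction energy in electronic energy between the separate, relaxed molecules of the two sides at ωB97M-V/def2-TZVP//B3LYP-D3(BJ)/def2-SVP in the gas phase: the trifluoromethyl member, -11.5 kcal/mol; the methoxycarbonyl member, -9.4 kcal/mol; the methoxymethyl member, -6.4 kcal/mol; the methyl member, -3.2 kcal/mol, and the ethyl member, -2.8 kcal/mol, about the same; the cyclopropyl member, -0.9 kcal/mol. Does the reaction energy go along with the barrier here?

Among the six members, in every pair that differs in both, the lower barrier in electronic energy above the separated molecules at ωB97M-V/def2-TZVP//B3LYP-D3(BJ)/def2-SVP in the gas phase goes with the lower reaction energy between the separate, relaxed molecules of the two sides.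

The transition states come next, with the distance C7-O6 in view. In rising order of the length of C7-O6 at the transition state: the methoxycarbonyl member, 1.96 Å; the cyclopropyl member, 2.01 Å, and the ethyl member, 2.01 Å, and the methyl member, 2.02 Å, and the methoxymethyl member, 2.04 Å, about the same; the trifluoromethyl member, 2.10 Å. And the C7-O6 distance at the transition state?

Among the six members, in five of the nine pairs that differ in both, the lower barrier in electronic energy above the separated molecules at ωB97M-V/def2-TZVP//B3LYP-D3(BJ)/def2-SVP in the gas phase goes with the longer C7-O6 distance at the transition state, in the other four with the shorter: the two do not go one way together; in five further pairs the barrier differs though that distance does not.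

For the new bond C4-C1 the optimised structures have C4-C1 measuring 1.94 Å at the transition state of the methoxycarbonyl member, C4-C1 measuring 1.84 Å at the transition state of the methoxymethyl member and C4-C1 measuring 1.86 Å at the transition state of the cyclopropyl member. The remaining three members have C4-C1 measuring 1.87 Å at the transition state of the methyl member, C4-C1 measuring 1.88 Å at the transition state of the ethyl member and C4-C1 measuring 1.87 Å at the transition state of the trifluoromethyl member.

Distances give one view of these saddle points, and bond orders give another. The bond orders are of Wiberg's kind, in the IAO basis, at B3LYP-D3(BJ)/def2-SVP. The transition state is central in all six members. On average the two forming bonds stand at 47% of their change in bond order at the transition state of the trifluoromethyl member, and on average the two forming bonds stand at 50% of their change in bond order at the transition state of the methoxycarbonyl member. On average the two forming bonds stand at 52% of their change in bond order at the transition state of the methoxymethyl member, and on average the two forming bonds stand at 51% of their change in bond order at the transition state of the methyl member. How evenly the two new bonds change is a separate question, and the calculation has a synchronicity of 0.86 at the transition state of the methoxycarbonyl member, a synchronicity of 0.72 at the transition state of the trifluoromethyl member and a synchronicity of 0.76 at the transition state of the methoxymethyl member. The three members with purely carbon and hydrogen groups have a synchronicity of 0.78 at the transition state of the methyl member, a synchronicity of 0.78 at the transition state of the ethyl member and a synchronicity of 0.78 at the transition state of the cyclopropyl member.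

The calculation also separates the two new bonds in individual members. At the transition state of the trifluoromethyl member, C4-C1 is further along than C7-O6, and at the transition state of the cyclopropyl member, C4-C1 is further along than C7-O6. C4-C1 is further along than C7-O6 at the transition state of the methoxymethyl member, and at the transition state of the ethyl member, C7-O6 is less advanced than C4-C1.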